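Student: I keep meeting several barriers for one step, so which number is the barrier?

Tutor: Start with the drawing: `C(=O)(c1c2c(n[nH]1)C[N:4](C2)Cc1ccccc1)O.C[CH2:9][Br:5]>>C[CH2:9][N@@+:4]1(Cc2ccccc2)Cc2n[nH]c(C(=O)O)c2C1.[Br-:5]`. N4 carries a benzyl group and two ring methylene groups. C9 is the methylene carbon of the bromoethane, bonded to a methyl group and to Br5. The substrate holds two fused five-membered rings, and one of them carries the carboxylic acid group. In the product N4 bears four carbon groups and a formal positive charge, and Br5 stands alone as bromide with a formal negative charge. Between the two sides, N4-C9 forms and C9-Br5 breaks.

The step is a substitution of halide by a tertiary amine.

How high does the saddle point between these two sides stand? In which kind of energy, and from which zero?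

Here, the measure is gas-phase electronic energy, from the separate molecules, where nothing else is named. The source of the geometries and energies is OrbMol v2, which is a neural network potential. For this step the computation gives a 24.5 kcal/mol barrier, in electronic energy, above the separate molecules. The barrier comes from a single initial conformer.

Now take the kind of energy. The next kind we have is free energy with low modes after Grimme. That treatment counts each vibration as lying between an oscillator and a free rotor, and the softer the vibration, the closer to the rotor. In free energy (low modes after Grimme, 1 atm and 298 K), the barrier from the separate molecules lies 14.7 kcal/mol higher than in electronic energy. Computed in this way, this step has a 39.2 kcal/mol barrier, in free energy, above the separated molecules.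

Now take the zero. What happens to the number when the two partners are counted as the pair they form? From the complex of the two partners the electronic barrier is 7.4 kcal/mol higher than from the separate molecules. The same saddle point here carries a 31.9 kcal/mol barrier, in electronic energy, above the complex of the two partners. In free energy it carries a 33.4 kcal/mol barrier, in free energy, above the complex of both partners. The potential stands in for ωB97M-V in def2-TZVPD.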